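What could the forecaster see, and what not? It saw two drawn molecules, the product and the list of bonds that change; it saw no energy, no length and no bond order. To fix the names, partner A is `CC(=O)[C:3]#[N+:2][O-:9]`, which bears N2, C3 and O9, and partner B is `C[C:4]#[C:8]C(F)(F)F`, which bears C4 and C8. In partner A, C3 carries an acetyl group and is tied to N2, which is tied to O9. In partner B, C4 carries a methyl group and C8 a trifluoromethyl group. The product `CC(=O)[c:3]1[n:2][o:9][c:4](C)[c:8]1C(F)(F)F` is a ring of five atoms. To reach it, C3-C8 forms and O9-C4 forms, and no bond is broken outright.

The forecaster reasoned that the acetyl group pulls electron density out of partner A and that the trifluoromethyl group does the same to partner B. It thought that two such partners suit each other only moderately in their orbitals, so the barrier should lie toward the top of its usual range. The forecaster argued that the reacting atoms are easy to reach, so the penalty should stay limited. For the lengths, the forecaster mistook C3 for the more nucleophilic end of partner A, which in a nitrile oxide is the oxygen, and took C8, probably wrongly, for the more electrophilic carbon of partner B, which is more likely C4; on that picture, C3-C8 should be the tighter contact. From the same picture, it reasoned that O9 attacks what it took for the less electrophilic carbon, so O9-C4 should be the longer one. The forecaster thought the reaction strongly exothermic, and it concluded that the transition state should look like the reactants.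

What has to be known first is the geometry of the saddle point. The optimised structure, whose reacting atoms form a ring of five atoms, has C3-C8 measuring 2.32 Å at the transition state. On that distance, the forecast of 2.25 Å for C3-C8 is 0.07 Å shorter than the calculated value and counts as a hit. And the oxygen end? There the same structure has O9-C4 measuring 2.23 Å. The forecast of 2.55 Å for O9-C4 is 0.32 Å longer than the calculated value. The guess that C3-C8 would be the shorter contact and O9-C4 the longer does not hold.

A length alone leaves open how much bonding there is, and that takes a convention: bond orders are Wiberg bond orders in the IAO basis and charges are IAO charges, at B3LYP-D3(BJ)/def2-SVP. By that count, C3-C8 has made 21% of its change in bond order at the transition state, and O9-C4 has made 18% of its change in bond order. Where on the path does the saddle point then lie? The blind forecast that the transition state would be early holds: this is an early transition state.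

How high is it? An energy means something only with its convention: the level is M06-2X/def2-TZVP//B3LYP-D3(BJ)/def2-SVP in the gas phase and the energies are given in electronic energy, unless something else is named; a barrier is counted from the complex of the two partners. Does the medium matter? In the continuum treatment, going from the gas phase to the SMD (solvation model based on density) continuum model of acetonitrile at B3LYP-D3(BJ)/def2-SVP, in electronic energy, moves the barrier, counted from the complex of the two partners, by 0.7 kcal/mol, which counts as about the same. The climb itself comes out as a barrier in electronic energy above the complex of the two partners at M06-2X/def2-TZVP//B3LYP-D3(BJ)/def2-SVP in the gas phase that comes to 21.6 kcal/mol. Set against this number, the blind forecast of 14.5 kcal/mol for the barrier in electronic energy above the complex of the two partners at M06-2X/def2-TZVP//B3LYP-D3(BJ)/def2-SVP in the gas phase lies 7.1 kcal/mol under the calculated value.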